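What happens in this step, and what can I say about its barrier from two kinds of calculation? Start with the groups on the reacting atoms. In `CC[N+:6](=[CH2:9])[O-:4]`, N6 carries the ethyl group and a formal positive charge; it is double-bonded to the methylene carbon C9 and single-bonded to O4, which carries a formal negative charge. In `FC(F)(F)[N:5]=[CH2:7]`, N5 carries the trifluoromethyl group and is double-bonded to the methylene carbon C7. Written as one reaction, the step is `CC[N+:6](=[CH2:9])[O-:4].FC(F)(F)[N:5]=[CH2:7]>>CC[N:6]1[CH2:9][CH2:7][N:5](C(F)(F)F)[O:4]1`. The step drawn here, read from left to right, is a 1,3-dipolar cycloaddition of a nitrone to an imine. This way round is one of two ways in which these two partners could add; calculation alone does not settle which way such partners take in an experiment. Two bonds form: C9-C7 joins the two methylene carbons, and O4-N5 joins the oxygen of one partner to the nitrogen of the other. C9-N6 drops to a single bond, and C7-N5 drops to a single bond. The saddle point has the exo shape. The product `CC[N:6]1[CH2:9][CH2:7][N:5](C(F)(F)F)[O:4]1` has a new five-membered ring, with O4 between N5 and N6, and it bears no formal charges. Gas phase, electronic energies, barriers from the separated molecules; the geometries come from B3LYP-D3(BJ)/def2-SVP. This step's barrier is 14.2 kcal/mol at M06-2X/def2-TZVP and 13.3 kcal/mol at ωB97M-V/def2-TZVP: it moves by -0.9 kcal/mol. In its class the 65 steps computed alike have a median move of -0.7 kcal/mol; eight of ten of those steps lie between -1.1 kcal/mol and -0.3 kcal/mol: this step lies inside that span. Add the class's median to a barrier at M06-2X/def2-TZVP: in eight of ten or more of these steps the sum lay within 0.4 kcal/mol of the barrier at ωB97M-V/def2-TZVP; on a next step of the class allow for as much. This step's own barriers, 14.2 kcal/mol at M06-2X/def2-TZVP and 13.3 kcal/mol at ωB97M-V/def2-TZVP, differ by 0.9 kcal/mol; counting the median in, the sum is 13.5 kcal/mol, the distance 0.2 kcal/mol: within the allowance. None of the 65 steps counted is this step.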